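I start with what is drawn. The reaction is `CC(=O)[CH:4]=[N+:3]=[N-:8].C[C:7](C)=[S:6]>>CC(=O)[C@@H:4]1[N:3]=[N:8][C:7](C)(C)[S:6]1`. C4 carries one hydrogen and an acetyl group, and it is bonded to N3. N3 bears the formal positive charge. N8 stands at the end of the chain and bears the formal negative charge. On the other molecule, C7 carries two methyl groups and a double bond to S6. Now the right-hand side. C4, N3, N8, C7 and S6 stand in a five-membered ring. The acetyl group stays on C4, and the two methyl groups stay on C7. So two bonds form: C4-S6 and N8-C7. C4-N3 drops to a single bond. S6-C7 drops to a single bond.

The step drawn here, read from left to right, is a 1,3-dipolar cycloaddition of a diazo compound to a thiocarbonyl group.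

That settles the bonds, and I move on to the energy. There is one saddle point here, yet its barrier can carry several numbers. How high is it? What happens to that number when I keep the structures and change the level? What does a continuum solvent do to it? And where does the step end?

I fix the convention now: what follows is electronic energy at ωB97M-V/def2-TZVP on geometries from B3LYP-D3(BJ)/def2-SVP in the gas phase wherever nothing else is named, with each barrier counted from the separated molecules. For this saddle point the calculation gives a 10.7 kcal/mol barrier in electronic energy above the separated molecules at ωB97M-V/def2-TZVP//B3LYP-D3(BJ)/def2-SVP in the gas phase. That is my reference number.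

Next I change the level and nothing else. Keeping the structures of the saddle point and of the minima on both sides as B3LYP-D3(BJ)/def2-SVP gave them, the barrier in electronic energy above the separated molecules in the gas phase is 6.0 kcal/mol at B3LYP-D3(BJ)/def2-SVP, 5.9 kcal/mol at B3LYP-D3(BJ)/6-31G(d), 9.8 kcal/mol at B3LYP-D3(BJ)/def2-TZVP, 12.2 kcal/mol at ωB97X-D/6-311+G(d,p) and 10.7 kcal/mol at ωB97M-V/def2-TZVP.

The level that made the geometries is my yardstick, and I take the comparisons with it one at a time. I begin with this one: set against B3LYP-D3(BJ)/def2-SVP, B3LYP-D3(BJ)/6-31G(d)//B3LYP-D3(BJ)/def2-SVP moves the barrier, counted from the separated molecules, by 0.1 kcal/mol, which counts as about the same, both in electronic energy in the gas phase. I go on to the second comparison: set against B3LYP-D3(BJ)/def2-SVP, B3LYP-D3(BJ)/def2-TZVP//B3LYP-D3(BJ)/def2-SVP raises the barrier, counted from the separated molecules, by 3.8 kcal/mol, both in electronic energy in the gas phase. The third comparison comes next: set against B3LYP-D3(BJ)/def2-SVP, ωB97X-D/6-311+G(d,p)//B3LYP-D3(BJ)/def2-SVP raises the barrier, counted from the separated molecules, by 6.2 kcal/mol, both in electronic energy in the gas phase.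

The medium is the last thing I vary. Four continuum treatments remain, and I take them in pairs, one solvent to a pair. Here is the opening pair: going from the gas phase to a conductor-like polarizable continuum model of acetonitrile at B3LYP-D3(BJ)/def2-SVP, in electronic energy, raises the barrier, counted from the separated molecules, by 2.5 kcal/mol. Beside it, going from the gas phase to the SMD (solvation model based on density) continuum model of acetonitrile at B3LYP-D3(BJ)/def2-SVP, in electronic energy, raises the barrier, counted from the separated molecules, by 1.9 kcal/mol. I turn to the other solvent. Its opening entry is this: going from the gas phase to a conductor-like polarizable continuum model of toluene at B3LYP-D3(BJ)/def2-SVP, in electronic energy, raises the barrier, counted from the separated molecules, by 1.3 kcal/mol. Beside it, going from the gas phase to the SMD (solvation model based on density) continuum model of toluene at B3LYP-D3(BJ)/def2-SVP, in electronic energy, raises the barrier, counted from the separated molecules, by 1.2 kcal/mol.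

One question is left: where does the step lead? It leads to the five-membered ring.

The step ends at a -11.2 kcal/mol reaction energy in electronic energy between the minima at the two ends of the path at B3LYP-D3(BJ)/def2-SVP in the gas phase.

The path closes at a -19.0 kcal/mol reaction energy in electronic energy between the minima at the two ends of the path at ωB97M-V/def2-TZVP//B3LYP-D3(BJ)/def2-SVP in the gas phase.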